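Look at this step the way the forecaster did, with the structures alone, and ask what comes to mind first: `CC[C@H:1]([CH2:6]C1CC1)[N+:7](C)(C)[O-:5]>>CC/[CH:1]=[CH:6]/C1CC1.C[N:7](C)[OH:5]`. The step drawn here, read from left to right, is a Cope elimination. The forecaster reasoned that the negatively charged oxygen O5 would act as a fairly strong internal base and reach H6 on C6 with ease. What do you see on the drawing? C1 carries an ethyl group, C6 carries a cyclopropyl ring, and N7 carries two methyl groups. O5 bears the negative charge and N7 the positive one. As drawn, H6-O5 forms, H6-C6 breaks, C1-N7 breaks and C6-C1 rises to a double bond. The forecaster expected the transfer of H6 and the loss of N7 from C1 to run in concert.

How high should the climb be? The forecaster argued that the charge-separated reactant would lie comparatively high in energy and that the saddle point would spread the charge. It expected the cyclopropyl group to lower the barrier slightly by conjugation with the new unsaturation at C6. It reasoned that this effect should stay small because little positive or radical character should build on C6. The forecaster concluded with one figure for the barrier from these thoughts.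

And the shape of the saddle point? The forecaster pictured H6 somewhat past midway in its transfer. It expected H6-C6 and H6-O5 to reach much the same length there. C1-N7 should be elongated at that point and still unbroken. The forecaster judged that the heavy atoms would lag and that the saddle point would be central overall.

Now the calculation. The level is M06-2X/def2-TZVP//B3LYP-D3(BJ)/def2-SVP in the gas phase, the energies are given in electronic energy with zero-point energy and a barrier is counted from the reactant at its lowest located minimum, unless something else is named. Start with the two sides of the equation: the calculation gives a reaction energy of -1.7 kcal/mol at M06-2X/def2-TZVP//B3LYP-D3(BJ)/def2-SVP in the gas phase, in electronic energy with zero-point energy, between the separate, relaxed molecules of the two sides. For the climb to the saddle point you get a 22.1 kcal/mol barrier at M06-2X/def2-TZVP//B3LYP-D3(BJ)/def2-SVP in the gas phase, in electronic energy with zero-point energy, above the reactant at its lowest located minimum. The blind forecast of 27.0 kcal/mol for the barrier in electronic energy with zero-point energy above the reactant at its lowest located minimum at M06-2X/def2-TZVP//B3LYP-D3(BJ)/def2-SVP in the gas phase proved 4.9 kcal/mol too high.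

What kind of point is this? The saddle point carries a single imaginary frequency of 973i cm-1. And what moves in that mode? Of the stretching of the three forming and breaking bonds in the imaginary mode, H6-O5 makes up 54%, and of the stretching of the three forming and breaking bonds in the imaginary mode, H6-C6 makes up 46%. The optimised structure also has an angle H6-C6-C1-N7 of 5° at the transition state.

Now follow the hydrogen. On the carbon side you start from an H6-C6 distance of 1.10 Å at the reactant end of the path and arrive at an H6-C6 distance of 1.31 Å at the transition state. The forecast of 1.32 Å for H6-C6 proved 0.01 Å too long, which counts as a hit. The oxygen side runs to an H6-O5 distance of 0.97 Å at the product end of the path, by way of an H6-O5 distance of 1.29 Å at the transition state. The forecast of 1.30 Å for H6-O5 proved 0.01 Å too long, which counts as a hit. What about the bond to nitrogen? You start from a C1-N7 distance of 1.55 Å at the reactant end of the path and arrive at a C1-N7 distance of 2.13 Å at the transition state.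

Leave the distances for a moment. By bond order is meant the Wiberg bond order in the IAO basis, by charge the IAO charge, at B3LYP-D3(BJ)/def2-SVP. At the saddle point you find an H6-O5 bond order of 0.39 at the transition state, an H6-C6 bond order of 0.48 and a C1-N7 bond order of 0.38. The bond between the two carbons shows a C6-C1 bond order of 1.32.

Now the charges, each atom set beside itself. The oxygen shows -0.72 e on O5 at the reactant end of the path and -0.50 e on O5 at the transition state. The nitrogen shows 0.28 e on N7 at the reactant end of the path and 0.10 e on N7 at the transition state. The migrating hydrogen shows 0.14 e on H6 at the reactant end of the path and 0.24 e on H6 at the transition state.

How far has each bond come on its way? H6-O5 has covered 48% of the way to its product bond order, and H6-C6 has covered 50% of the way to its product bond order. H6-C6 and H6-O5 are about equally far along at the transition state. For the bond to nitrogen, C1-N7 has covered 57% of the way to its product bond order at the transition state. By this measure C1-N7 is ahead of both bonds to H6, so the guess that the heavy atoms would lag does not hold for this bond. The three forming and breaking bonds have made 52% of their change in bond order on average. The blind forecast that the transition state would be central holds: the saddle point is central.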